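`CO[C:4]1=[N:3][C@H:9](OC(C)(C)C)[CH2:1]1>>CO[C:4](/[N:3]=[CH:9]/OC(C)(C)C)=[CH2:1]`

`CO[C:4]1=[N:3][C@H:9](C2OCCO2)[CH2:1]1>>CO[C:4](/[N:3]=[CH:9]/C1OCCO1)=[CH2:1]`

As drawn, from left to right, either reaction is a four-electron ring opening of a 1-azetine.

In both reactions the reactant is a four-membered ring of C1, C4, N3 and C9, with a double bond between C4 and N3. C4 carries a methoxy group, C1 is a methylene carbon bonded to C4 and to C9, and C9 is a stereocentre with one hydrogen. The reaction as drawn breaks one bond, C1-C9, and forms no bond between atoms that were apart. In the drawing, C1-C4 rises to a double bond, C4-N3 drops to a single bond, and N3-C9 rises to a double bond. The one group that differs stands on C9, an atom of the bond that breaks. In the tert-butoxy member it is a tert-butoxy group, bonded to C9 through its oxygen. In the 1,3-dioxolan-2-yl member it is a five-membered ring with two oxygens, bonded to C9 through the ring carbon that lies between those oxygens. Each product is an open chain with C1, C4, N3 and C9 in a row: C1 is a terminal methylene, C4 keeps the methoxy group, and C9 is an imine carbon bearing one hydrogen and the group that differs.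

At 1.0 kcal/mol or less a gap counts as too close to call; the zero of both barriers is the reactant at its lowest located minimum; the kind of energy and the level stay the same throughout: electronic energy, at B3LYP-D3(BJ)/def2-SVP; the geometries come from the gas phase for both media. The barriers in the gas phase are 23.6 kcal/mol for the tert-butoxy member and 38.1 kcal/mol for the 1,3-dioxolan-2-yl member: the tert-butoxy member has the lower one, by 14.5 kcal/mol. The tert-butoxy member's barrier stands at 24.3 kcal/mol and the 1,3-dioxolan-2-yl member's at 38.0 kcal/mol in a conductor-like polarizable continuum model of acetonitrile, a gap of 13.7 kcal/mol with the tert-butoxy member as the lower. Set against the gas phase, the conductor-like model of acetonitrile moves the tert-butoxy member's barrier by +0.7 kcal/mol and the 1,3-dioxolan-2-yl member's by -0.1 kcal/mol; the 1,3-dioxolan-2-yl member's barrier less the tert-butoxy member's makes a gap of +14.5 kcal/mol before the change and of +13.7 kcal/mol after, a move of 0.8 kcal/mol. Taking the counted pairs of the class together, 399 pairs of 336 reactions, the same change of medium moves a barrier by 0.4 kcal/mol in the median and a pair's gap by 0.4 kcal/mol, sizes without sign; eight of ten gaps move by 0.9 kcal/mol or less; of the 266 pairs whose gap is called in the gas phase, the order is kept in the conductor-like model of acetonitrile by 248, turned round by none and too close to call for 18; this pair is one of those counted. When a further pair of the class is taken up, what the gap is in the gas phase serves as the estimate in the conductor-like model of acetonitrile, and 0.9 kcal/mol is what eight of ten keep within; a single barrier moves no further here than a gap: 0.4 kcal/mol in the median against 0.4 kcal/mol; these numbers leave aside how near the continuum model comes to the truth. With 0.8 kcal/mol, the move of this pair's gap lies within the 0.9 kcal/mol that eight of ten keep; the tert-butoxy member has the lower barrier in the gas phase and in the conductor-like model of acetonitrile alike: the order holds.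

How often such an estimate holds was counted on some computed cases of the class; for further cases it may hold less often.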